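The forecaster could see the drawn structures, the bonds that change, the level and the medium, and it could see no number from the calculation. The reaction as drawn is `c1ccc([C:7]([CH:6]=[C:5]=[O:2])=[O:1])cc1.[CH2:4]=[O:3]>>c1ccc([C:7]2=[CH:6][C:5](=[O:2])[O:3][CH2:4][O:1]2)cc1`. As drawn, from left to right, this step is a [4+2] cycloaddition of an alpha-oxoketene with a carbonyl compound to a 1,3-dioxin-4-one. Partner A is `[O:2]=[C:5]=[CH:6][C:7](=[O:1])c1ccccc1`, which bears O1, O2, C5, C6 and C7, and partner B is `[CH2:4]=[O:3]`, which bears O3 and C4.

In partner A, C7 bears the phenyl ring and is joined to O1 and to C6. C6 is joined to C5, and C5 carries O2. These atoms O1, C7, C6 and C5 make a chain of four, and in partner B the atoms O3 and C4 are doubly bonded. Two bonds form, O1-C4 and C5-O3. The product holds a six-membered ring, with the phenyl ring still attached to it. On the way there C7-C6 rises to a double bond. O1-C7, C6-C5 and C4-O3 each drops to a single bond.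

From the structures alone, one would expect the two new bonds to form very unequally. The forecaster reasoned that C5 should be strongly electrophilic and should accept a lone pair of O3 with little distortion of either partner. It reasoned that O1 should be a weak nucleophile, and that O1-C4 should trail far behind as a mere consequence of ring closure. The forecaster judged that turning a cumulene and a carbonyl into two single bonds and a conjugated ester should release energy clearly. A step of that kind was expected to have an early transition state, with C5-O3 already short and O1-C4 still long. It guessed a figure for the barrier and one for each of these two lengths.

Now the calculation. What follows is electronic energy with zero-point energy at PBE0-D3(BJ)/def2-TZVP on geometries from B3LYP-D3(BJ)/def2-SVP in the gas phase wherever nothing else is named, with each barrier counted from the separated molecules. The step as a whole carries a reaction energy in electronic energy with zero-point energy between the separate, relaxed molecules of the two sides at PBE0-D3(BJ)/def2-TZVP//B3LYP-D3(BJ)/def2-SVP in the gas phase that comes to -33.4 kcal/mol.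

How high is the saddle point between the two sides? The calculation gives a barrier in electronic energy with zero-point energy above the separated molecules at PBE0-D3(BJ)/def2-TZVP//B3LYP-D3(BJ)/def2-SVP in the gas phase that comes to 3.1 kcal/mol. The blind forecast of 10.0 kcal/mol for the barrier in electronic energy with zero-point energy above the separated molecules at PBE0-D3(BJ)/def2-TZVP//B3LYP-D3(BJ)/def2-SVP in the gas phase was 6.9 kcal/mol too high.

What does it cost each partner to take up its shape at that point? The electronic distortion energy of partner B at B3LYP-D3(BJ)/def2-SVP in the gas phase, 1.1 kcal/mol, is smaller than that of partner A, 9.8 kcal/mol. The two distorted partners meet there with an electronic interaction energy of -13.0 kcal/mol between the two distorted partners at the transition state at B3LYP-D3(BJ)/def2-SVP in the gas phase.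

Next comes the geometry of the saddle point, one new bond at a time. The optimised structure has O1-C4 measuring 2.19 Å at the transition state. The forecast of 2.35 Å for O1-C4 was 0.16 Å too long. For the second new bond it has C5-O3 measuring 2.17 Å. The forecast of 1.85 Å for C5-O3 was 0.32 Å too short. The path ends with O1-C4 measuring 1.42 Å at the product end of the path and C5-O3 measuring 1.38 Å.

Lengths say where the atoms stand, and bond orders say what has become of the bonds. The charges are IAO charges and the bond orders are of Wiberg's kind, in the IAO basis, at B3LYP-D3(BJ)/def2-SVP. The two new bonds show a bond order of 0.17 for O1-C4 at the transition state and a bond order of 0.16 for C5-O3. Along the chain of partner A stand a bond order of 1.16 for C7-C6, a bond order of 1.63 for O1-C7 and a bond order of 1.50 for C6-C5. The terminal oxygen of that partner has a bond order of 2.07 for O2-C5, and the carbonyl of partner B has a bond order of 1.77 for C4-O3.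

The oxygen atoms that take part in the new bonds can be followed along the path. The path starts with a charge of -0.47 e on O1 at the reactant end of the path and reaches a charge of -0.43 e on O1 at the transition state. For the oxygen of partner B it starts with a charge of -0.37 e on O3 at the reactant end of the path and reaches a charge of -0.40 e on O3 at the transition state. Partner A carries a net charge of 0.00 e on partner A at the transition state, and partner B carries a net charge of 0.00 e on partner B at the transition state.

How far have the new bonds come at the saddle point? O1-C4 stands at 15% of its change in bond order at the transition state, and C5-O3 stands at 16% of its change in bond order. C5-O3 and O1-C4 are about equally far along at the transition state. They thus form more evenly than in the blind forecast, which had O1-C4 trailing far behind. On average the two forming bonds stand at 16% of their change in bond order at the transition state. The blind forecast that the transition state would be early holds: the saddle point is early.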